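A: Start with the drawing, `C[C:1](/[N:7]=[CH:9]\C)=[CH2:5]`. C1 carries a methyl group and a double bond to the methylene carbon C5. C1 is also bonded to N7, and N7 is doubly bonded to C9, which bears a hydrogen and a methyl group.

B: And the product?

A: `C[C:1]1=[N:7][CH:9](C)[CH2:5]1`, a ring of four atoms as drawn. C9-C5 forms. C1-C5 drops to a single bond, C1-N7 rises to a double bond, and C9-N7 drops to a single bond.

B: What would one say from the structures alone?

A: The forecaster reasoned that one new bond and no broken bond should mean a single closure through a single transition state. It thought the small ring would make the step cost energy. The forecaster concluded that the crest should therefore come late, with the two ends close to bonded. It reasoned that the methyl group on C9 would point inward and should add to a barrier expected to be large for closures of this kind.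

B: Then walk the path. Which conventions apply?

A: For the energies, what follows is electronic energy at B3LYP-D3(BJ)/def2-SVP in the gas phase wherever nothing else is named, with each barrier counted from the minimum at the reactant end of the path. For the bonding, bond orders are Wiberg bond orders in the IAO basis.

B: Where do the two carbon ends stand at the start of the stretch?

A: Looking at the gap between C9 and C5, at 1% of the stretch of the path in which the bonds change the electronic energy at B3LYP-D3(BJ)/def2-SVP in the gas phase is 14.5 kcal/mol above the minimum at the reactant end of the path, with C9-C5 at 2.64 Å (bond order 0.09).

B: Now look at the same pair of atoms at the top of the profile.

A: There, at 57% of that stretch the energy is 42.9 kcal/mol, with C9-C5 at 2.17 Å (bond order 0.55).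

B: So the height of the climb?

A: The profile has a 42.9 kcal/mol barrier in electronic energy above the minimum at the reactant end of the path at B3LYP-D3(BJ)/def2-SVP in the gas phase. A single-point energy on the same geometries yields a 42.3 kcal/mol barrier in electronic energy above the minimum at the reactant end of the path at ωB97M-V/def2-TZVP//B3LYP-D3(BJ)/def2-SVP in the gas phase.

B: How does that sit against the blind number?

A: On the height, the blind forecast of 45.0 kcal/mol for the barrier in electronic energy above the minimum at the reactant end of the path at B3LYP-D3(BJ)/def2-SVP in the gas phase lies 2.1 kcal/mol over the calculated value.

B: And the place of the crest?

A: The blind forecast that the transition state would be late does not hold: judged by how far the bond changes have come, the transition state is central.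

B: That leaves the number of stages.

A: As to the course of the path, the forecast that the path would run in one stage holds: the path has a single stage.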